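`CCC[C:7](=[CH2:6])[CH2:9][Se@:8](C)=[O:2]`

Start at the selenium. Se8 carries a methyl group and the oxygen O2, and its remaining bond runs to C9, a methylene carbon. C9 sits on C7, and C7 holds two further things: a propyl chain and the double bond to C6, a methylene end. Read along the chain, the atoms run O2, Se8, C9, C7, C6, with the oxygen at one end and the alkene carbon at the other. The step as drawn is `CCC[C:7](=[CH2:6])[CH2:9][Se@:8](C)=[O:2]>>CCC[C:7]([CH2:6][O:2][Se:8]C)=[CH2:9]`.

As drawn, from left to right, this step is a [2,3]-sigmatropic rearrangement of an allylic sulfoxide or selenoxide (the Mislow-Evans type).

Put the two sides next to each other. C6 and C9 are alike on the left: each is a methylene carbon on C7, one in the double bond and one bonded to selenium. On the right they have traded these roles: C9 is in the double bond and C6 carries the oxygen. O2 stands between C6 and Se8, Se8 keeps its methyl group, and the propyl chain stays on C7. So C6-O2 is the new bond and C9-Se8 breaks. C7-C9 rises to a double bond, C6-C7 drops to a single bond, and Se8-O2 drops to a single bond. Se8 is drawn as a stereocentre on the left and carries no such mark on the right. At the transition state the five atoms O2, Se8, C9, C7 and C6 form a ring.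

Two conventions hold for all that comes next. Energies are given in electronic energy at B3LYP-D3(BJ)/def2-SVP in the gas phase, unless something else is named, and a barrier is counted from the minimum at the reactant end of the path. Bond orders are Wiberg bond orders in the IAO basis and charges are IAO charges. The path runs in one stage.

Where on the path does the transition state lie? The transition state comes at 46% of the stretch of the path in which the bonds change. Judged by how far the bond changes have come at the transition state, 39% on average (under 40% early, over 60% late), the transition state is early; the per cent of the stretch says where it lies on the way, which is another measure.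

How high does that transition state stand? The step carries a barrier in electronic energy above the minimum at the reactant end of the path at B3LYP-D3(BJ)/def2-SVP in the gas phase that comes to 8.7 kcal/mol. Beside it stands a barrier in electronic energy above the minimum at the reactant end of the path at ωB97M-V/def2-TZVP//B3LYP-D3(BJ)/def2-SVP in the gas phase that comes to 16.7 kcal/mol.

Now look at the two bonds named above, C6-O2 and C9-Se8. At 50% of the stretch of the path in which the bonds change the electronic energy at B3LYP-D3(BJ)/def2-SVP in the gas phase is 8.6 kcal/mol above the minimum at the reactant end of the path, with C6-O2 at 2.10 Å (bond order 0.35), C9-Se8 at 2.55 Å (0.38).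

Then return to C6-O2 and C9-Se8 once more. At 97% of that stretch the energy is -9.0 kcal/mol, with C6-O2 at 1.46 Å (bond order 0.91), C9-Se8 at 2.87 Å (0.06).

The point at 97% of that stretch is not the path's end: its energy stands 10.2 kcal/mol above the minimum at the product end of the path. The calculation gives a -19.2 kcal/mol reaction energy in electronic energy between the minima at the two ends of the path at B3LYP-D3(BJ)/def2-SVP in the gas phase.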